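What sits on the reacting atoms? In `Cl[Si:5]Cl.C[SiH:7](C)c1cc(F)cc(F)c1>>C[Si:7](C)(c1cc(F)cc(F)c1)[SiH:5](Cl)Cl`, Si5 carries two chlorine atoms and nothing else, while Si7 carries two methyl groups, a phenyl ring with two fluorine atoms, and H7. Both new bonds end at Si5: Si5-Si7 forms, Si5-H7 forms, and Si7-H7 breaks.

The step drawn here, read from left to right, is an insertion of a silylene into the Si-H bond of a hydrosilane.

Two things stay open. How high is the saddle point of this step? And which number has the right to be called its barrier, when several kinds of energy can be quoted for one and the same structure?

Nothing can be quoted until the terms are fixed: the level is ωB97M-V/def2-TZVP//B3LYP-D3(BJ)/def2-SVP in the gas phase, the energies are given in electronic energy and a barrier is counted from the separated molecules, unless something else is named. On those terms the calculation finds a barrier of 13.5 kcal/mol at ωB97M-V/def2-TZVP//B3LYP-D3(BJ)/def2-SVP in the gas phase, in electronic energy, above the separated molecules.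

Is that number safe to quote alone? Zero-point energy is the first thing to check. With it, the computed step has a barrier of 13.8 kcal/mol at ωB97M-V/def2-TZVP//B3LYP-D3(BJ)/def2-SVP in the gas phase, in electronic energy with zero-point energy, above the separated molecules. At B3LYP-D3(BJ)/def2-SVP in the gas phase, electronic energy with zero-point energy in place of electronic energy moves the barrier, counted from the separated molecules, by 0.3 kcal/mol: the two values count as about the same.

Enthalpy is the next thing to ask about. The enthalpy of activation is the heat taken up at constant pressure on going from the reactants to the transition state. The same saddle point stands at a barrier of 13.6 kcal/mol at ωB97M-V/def2-TZVP//B3LYP-D3(BJ)/def2-SVP in the gas phase, in enthalpy, above the separated molecules. At B3LYP-D3(BJ)/def2-SVP in the gas phase, enthalpy in place of electronic energy moves the barrier, counted from the separated molecules, by 0.1 kcal/mol: the two values count as about the same.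

What does free energy do to the count? Here the calculation arrives at a barrier of 25.3 kcal/mol at ωB97M-V/def2-TZVP//B3LYP-D3(BJ)/def2-SVP in the gas phase, in free energy (harmonic, 1 atm), above the separated molecules. At B3LYP-D3(BJ)/def2-SVP in the gas phase, free energy (harmonic, 1 atm) in place of electronic energy raises the barrier, counted from the separated molecules, by 11.8 kcal/mol.

How much hangs on the treatment of the low modes? With those modes handled after Grimme, the step carries a barrier of 26.8 kcal/mol at ωB97M-V/def2-TZVP//B3LYP-D3(BJ)/def2-SVP in the gas phase, in free energy (low modes after Grimme, 1 atm), above the separated molecules. At B3LYP-D3(BJ)/def2-SVP in the gas phase, free energy (low modes after Grimme, 1 atm) in place of electronic energy raises the barrier, counted from the separated molecules, by 13.3 kcal/mol.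

One choice remains open, the standard state. Harmonic modes at the new standard state yield a barrier of 23.5 kcal/mol at ωB97M-V/def2-TZVP//B3LYP-D3(BJ)/def2-SVP in the gas phase, in free energy (harmonic, 1 M), above the separated molecules. At B3LYP-D3(BJ)/def2-SVP in the gas phase, free energy (harmonic, 1 M) in place of electronic energy raises the barrier, counted from the separated molecules, by 10.0 kcal/mol. Low modes after Grimme at that state yield a barrier of 24.9 kcal/mol at ωB97M-V/def2-TZVP//B3LYP-D3(BJ)/def2-SVP in the gas phase, in free energy (low modes after Grimme, 1 M), above the separated molecules. At B3LYP-D3(BJ)/def2-SVP in the gas phase, free energy (low modes after Grimme, 1 M) in place of electronic energy raises the barrier, counted from the separated molecules, by 11.4 kcal/mol.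

Where does the step lead, once past the saddle point? The step has a reaction energy of -27.2 kcal/mol at ωB97M-V/def2-TZVP//B3LYP-D3(BJ)/def2-SVP in the gas phase, in electronic energy, between the minima at the two ends of the path. It also has a reaction energy of -25.8 kcal/mol at B3LYP-D3(BJ)/def2-SVP in the gas phase, in electronic energy, between the minima at the two ends of the path.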